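`[H]/[N:6]=[CH:3]/[N:4](C)[NH:9][NH2:2]`

At the saddle point the reacting atoms N6, C3, N4, N9, N2 and H2 form a ring of six atoms, and every bond that changes lies in it. The reactant `[H]/[N:6]=[CH:3]/[N:4](C)[NH:9][NH2:2]` carries an imine nitrogen N6 on C3, a methyl group on N4, and a chain of two further nitrogens, N9 and N2, with H2 on the terminal one. In a single step the N6-H2 bond forms, the H2-N2 bond breaks and the N4-N9 bond breaks. In the drawn structures N9-N2 rises to a double bond, C3-N4 rises to a double bond, and N6-C3 drops to a single bond. The molecule thereby divides into `C/N=C\N` and `[H]/N=N\[H]`.

The saddle point and the minima on both sides of it were optimised at B3LYP-D3(BJ)/def2-SVP in the gas phase; every other level enters as a single point on those geometries. How high is the barrier of this hydrogen transfer with cleavage of the nitrogen chain, and by how much does the number depend on the level named with it? What share of it belongs to the dispersion term? A convention comes before any value: energies are given in electronic energy at B3LYP-D3(BJ)/def2-SVP in the gas phase, unless something else is named, and a barrier is counted from the minimum at the reactant end of the path.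

The dispersion term is taken by itself: at B3LYP-D3(BJ)/def2-SVP, in electronic energy, the D3(BJ) dispersion term lowers the barrier, counted from the minimum at the reactant end of the path, by 1.2 kcal/mol. For the change of level the calculation finds that going from B3LYP-D3(BJ)/def2-SVP to ωB97M-V/def2-TZVP//B3LYP-D3(BJ)/def2-SVP, in electronic energy in the gas phase, raises the barrier, counted from the minimum at the reactant end of the path, by 7.1 kcal/mol.

The barriers themselves stand in the corresponding order of levels: on the geometries optimised at B3LYP-D3(BJ)/def2-SVP, the saddle point's and those of the minima on both sides, the barrier in electronic energy above the minimum at the reactant end of the path in the gas phase comes to 37.1 kcal/mol at B3LYP-D3(BJ)/def2-SVP, 38.2 kcal/mol at B3LYP/def2-SVP and 44.1 kcal/mol at ωB97M-V/def2-TZVP.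

What remains is the energy balance between the two ends of the path. At the geometry's own level the step has a -0.4 kcal/mol reaction energy in electronic energy between the minima at the two ends of the path at B3LYP-D3(BJ)/def2-SVP in the gas phase. With the dispersion term left out, the single points give a -1.3 kcal/mol reaction energy in electronic energy between the minima at the two ends of the path at B3LYP/def2-SVP//B3LYP-D3(BJ)/def2-SVP in the gas phase. The third level yields a -1.4 kcal/mol reaction energy in electronic energy between the minima at the two ends of the path at ωB97M-V/def2-TZVP//B3LYP-D3(BJ)/def2-SVP in the gas phase.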